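As drawn, a carbonyl carbon and a methyl-bearing carbon are neighbours in a four-membered ring, and the partner is ammonia: `C[CH:2]1OC(N)[C:4]1=O.[NH3:3]>>C[CH2:2]OC(N)[C:4](=O)[NH2:3]`. The class of this step gathers steps that start from two molecules, drawn from a public data set and recomputed at one level, in each of which, as here, a carbon-hydrogen bond forms, a carbon-nitrogen bond forms, a carbon-carbon bond breaks and a hydrogen-nitrogen bond breaks. Membership goes by the changing bonds and by which of them share an atom, not by what else the molecules bear; the largest member has 10 non-hydrogen atoms.

The ring compound, `C[CH:2]1OC(N)[C:4]1=O`, is a cyclic ketone whose ring holds three carbons and one oxygen. C2 carries the methyl group, one hydrogen and the ring oxygen, and it is also bonded to C4. C4 is the carbonyl carbon: beyond its oxygen and C2, it is bonded to the third ring carbon, which bears an amino group and a hydrogen and is joined to the ring oxygen. The partner, `[NH3:3]`, has N3 holding H3 and two further hydrogens. N3-H3 breaks and C2-H3 forms, which places H3 on C2. C2-C4 breaks, which opens the ring, and C4-N3 forms, which places N3 on the carbonyl carbon. At the saddle point C2, H3, N3 and C4 make up a ring of four atoms. The product, `C[CH2:2]OC(N)[C:4]([NH2:3])=O`, is an open chain: C2 is now the methylene carbon of an ethyl group on the oxygen, with the former H3 as its new hydrogen, and C4 is the carbonyl carbon of a primary amide, with N3 as its amide nitrogen.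

In this class two molecules meet at the saddle point; its barriers here are measured from the separated molecules, at B3LYP-D3(BJ)/def2-SVP, gas phase, on that level's own geometries and harmonic frequencies. The energy that vibrations keep at absolute zero, the zero-point energy, differs between starting point and saddle point: that difference is added to the electronic barrier. This step has an electronic barrier of 42.9 kcal/mol; with zero-point energy it stands at 42.8 kcal/mol: a correction of -0.1 kcal/mol. 88 steps of the class are counted: their median correction is -1.9 kcal/mol, and four of five run from -2.9 kcal/mol to -0.5 kcal/mol; this step's correction lies over that range. On a further step of the class take 1.9 kcal/mol off the electronic barrier and keep a margin of 1.4 kcal/mol: that held in at least four of five counted steps. For this step the median correction gives 41.0 kcal/mol, the computed barrier 42.8 kcal/mol: a gap of 1.8 kcal/mol, outside the margin. This step's electronic barrier is better taken from ωB97M-V/def2-TZVP, which on the same geometries gives 51.1 kcal/mol.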